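Notes to self, reading the groups at the reacting atoms straight off the drawing: `C=CC[N+:6](=[CH2:8])[O-:2].c1ccc([C:5]#[CH:7])nc1>>C=CC[N:6]1[CH2:8][CH:7]=[C:5](c2ccccn2)[O:2]1`.

As drawn, from left to right, this step is a 1,3-dipolar cycloaddition of a nitrone to an alkyne.

The left-hand molecule is the nitrone. N6 carries a formal plus charge, an allyl group, a double bond to the methylene carbon C8 and a single bond to O2, and O2 carries the formal minus charge. The allyl group is joined to N6 through its methylene carbon and ends in a carbon-carbon double bond. The right-hand molecule is the alkyne: a pyridine ring with an ethynyl group on the carbon next to the ring nitrogen. C5 is the alkyne carbon bonded to that pyridine ring, and C7 is the alkyne end, carrying one hydrogen. On the product side, a new bond C8-C7 forms and a new bond O2-C5 forms. C8-N6 drops to a single bond, and C7-C5 drops to a double bond. The product is a neutral molecule with a five-membered ring of one nitrogen, one oxygen and three carbons. In that product, C5 bears the pyridine ring and O2, and C8 is a methylene carbon between N6 and C7.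

The comparison is of electronic energies in the gas phase; the geometries come from B3LYP-D3(BJ)/def2-SVP and stay the same at both levels; by reaction energy is meant the difference between the separate, relaxed molecules of the two sides. This step's reaction energy reads -55.5 kcal/mol at B3LYP-D3(BJ)/def2-SVP and -47.1 kcal/mol at B3LYP-D3(BJ)/def2-TZVP, a shift of +8.4 kcal/mol. Over 416 counted steps of this class, the same change of level shifts the reaction energy by +7.6 kcal/mol in the median, by +6.4 kcal/mol to +8.9 kcal/mol in eight of ten; this step is among those counted and lies inside that span. On a further step of the class, the reaction energy at B3LYP-D3(BJ)/def2-TZVP is estimated as the one at B3LYP-D3(BJ)/def2-SVP plus 7.6 kcal/mol; the margin is 1.3 kcal/mol, that span's farthest reach from its median; it is the shift's spread that the margin measures: how near either level comes to the true value is another matter. Applied to this step, the rule turns -55.5 kcal/mol into -47.9 kcal/mol (plus 7.6 kcal/mol), where B3LYP-D3(BJ)/def2-TZVP gives -47.1 kcal/mol, a gap of 0.8 kcal/mol, inside the margin.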